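`O=[c:7]1[o:9][n:3][c:4](-[c:8]2ccc(-c3c(F)c(F)c(F)c(F)c3F)cc2)[o:5]1`

On C4 sits an aryl group, bonded through C8, and on C7 sits a carbonyl oxygen outside the ring; the para position of the aryl ring, opposite C8, carries a pentafluorophenyl group: `O=[c:7]1[o:9][n:3][c:4](-[c:8]2ccc(-c3c(F)c(F)c(F)c(F)c3F)cc2)[o:5]1>>O=[C:7]=[O:9].Fc1c(F)c(F)c(-c2cc[c:8]([N:3]=[C:4]=[O:5])cc2)c(F)c1F`. As drawn, from left to right, this step is a loss of carbon dioxide from a dioxazolone to an isocyanate (the Lossen type).

What stands on each side? On the left is one molecule, `O=c1onc(-c2ccc(-c3c(F)c(F)c(F)c(F)c3F)cc2)o1`, built on a five-membered ring of two carbons, two oxygens and one nitrogen. On the right are two molecules: carbon dioxide, `O=C=O`, and the isocyanate, `O=C=Nc1ccc(-c2c(F)c(F)c(F)c(F)c2F)cc1`.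

What do the other ring atoms carry? N3 has only its two ring neighbours, C4 and O9, and bears no substituent. O5 and O9 each link two ring atoms, and none of the five ring atoms bears hydrogen.

Which atoms of the ring go to which product? C7 and O9, with the carbonyl oxygen on C7, make up the carbon dioxide. N3, C4 and O5 make up the isocyanate chain.

Which bonds to the ring are lost? N3-O9 breaks, and C7-O5 breaks, which opens the ring at two places and releases the carbon dioxide unit.

What becomes of the aryl group? Its carbon C8 passes from C4 to N3: C8-C4 breaks and C8-N3 forms, and this is the new bond of the step. The isocyanate chain hangs on the aryl ring through nitrogen.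

What do the freed oxygens become? C4-O5 rises to a double bond, the end of the isocyanate chain, and O9-C7 rises to a double bond in the carbon dioxide.

All energies are electronic energies in the gas phase; the two levels differ in how the energy is computed, not in the structures: the geometries are those of B3LYP-D3(BJ)/def2-SVP; by reaction energy is meant the difference between the separate, relaxed molecules of the two sides. From B3LYP/def2-SVP to B3LYP-D3(BJ)/def2-SVP this step's reaction energy goes from -45.2 kcal/mol to -41.6 kcal/mol; that is a shift of +3.6 kcal/mol. Over 256 counted steps of this class, the shift has a median of +3.5 kcal/mol, eight of ten from +3.2 kcal/mol to +4.2 kcal/mol; this step is among those counted and lies inside that span. With a further step of this class in hand, add 3.5 kcal/mol to its reaction energy at B3LYP/def2-SVP to estimate the one at B3LYP-D3(BJ)/def2-SVP; 0.7 kcal/mol is the margin, as far as that span reaches from the median; such a margin covers the move from one level to the other and says nothing of the error left at the second. For this step the rule yields -45.2 kcal/mol plus 3.5 kcal/mol, that is -41.7 kcal/mol, against -41.6 kcal/mol at B3LYP-D3(BJ)/def2-SVP; the two values lie 0.1 kcal/mol apart, inside the margin.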